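Question: in `CSC(=S)O[C@H](C)[CH2:5][CH2:7][O:6][C:1](C)=[O:4]>>CSC(=S)O[C@H](C)[CH:5]=[CH2:7].C[C:1](=[O:6])[OH:4]`, which atoms make up the ring in which the bonds change at the saddle point, what do these atoms bear, and which bonds change between them?

The step drawn here, read from left to right, is an ester pyrolysis (syn elimination of an acid from a carboxylic or carbonic ester).

The ring of reacting atoms at the saddle point has six members, in the order C5, C7, O6, C1, O4, H5, with H5 linking O4 back to C5. The reactant `CSC(=S)O[C@H](C)[CH2:5][CH2:7][O:6][C:1](C)=[O:4]` is a chain of four carbon atoms that carries two oxygen groups. C7 is the methylene end of the chain. It bears two hydrogens, C5 and O6. O6 is the ester oxygen of an acetate group and joins C7 to C1. C1 bears a methyl group and is doubly bonded to the carbonyl oxygen O4. C5 is the neighbouring methylene. It bears H5, a further hydrogen, C7 and the stereocentre of the chain. That stereocentre lies outside the ring of reacting atoms and bears a hydrogen, the methyl group at the other end of the chain and the oxygen of a methyl dithiocarbonate group, whose carbon is doubly bonded to sulfur. None of the bonds of this group changes in the step.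

In the step, H5-C5 breaks, C7-O6 breaks and H5-O4 forms. C5-C7 rises to a double bond, O6-C1 rises to a double bond, and C1-O4 drops to a single bond. New in `[CH2:7]=[CH:5][C@@H](C)OC(=S)SC` is the terminal double bond C5-C7, with the dithiocarbonate group still on the stereocentre. New in `C[C:1](=[O:6])[OH:4]`, acetic acid, is the hydroxyl group O4-H5, and O6 is now its carbonyl oxygen.

In this class one molecule passes through the saddle point; level, geometries and harmonic frequencies: B3LYP-D3(BJ)/def2-SVP; an ideal gas, 298.15 K, 1 atm; barriers count from the reactant at its lowest located minimum. Added here are the changes in zero-point energy and thermal enthalpy and the entropy term, which is minus the temperature times the change in entropy. 47.0 kcal/mol in electronic energy, 42.5 kcal/mol in free energy: a correction of -4.5 kcal/mol. Four in five of 208 counted reactions of the class show a correction from -5.8 kcal/mol to -3.8 kcal/mol, median -4.8 kcal/mol; here it lies inside that range. Among these reactions a correction of -4.8 kcal/mol brought the electronic barrier to the one in free energy, within a margin of 1.0 kcal/mol, in at least four cases in five. What the median correction gives here, 42.2 kcal/mol, misses the computed 42.5 kcal/mol by 0.3 kcal/mol: inside the margin.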